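`N#CC[N:7]=[N+:6]=[N-:4].CC(=O)OC[C:3]1=[CH:5]CCC1`

Start with the ring of five reacting atoms at the saddle point, N7, N6, N4, C3 and C5, in this reaction: `N#CC[N:7]=[N+:6]=[N-:4].CC(=O)OC[C:3]1=[CH:5]CCC1>>CC(=O)OC[C@:3]12CCC[C@H:5]1[N:7](CC#N)[N:6]=[N:4]2`. As drawn, from left to right, this step is a 1,3-dipolar cycloaddition of an azide to an alkene. Now read the two molecules as drawn. One is a chain of three nitrogens, N7, N6 and N4, and N7 carries a methylene group that bears the cyano group. The other is a carbon ring of five atoms with a double bond between C3 and C5, and C3 carries a methylene group that bears the ester group. What has to happen? Two bonds form, N7-C5 and N4-C3. C5-C3 drops to a single bond, and so does N7-N6.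

Where do the structures come from? The saddle point and the minima on both sides were optimised at B3LYP-D3(BJ)/def2-SVP, and every other level in this case is a single point on those geometries. That leaves two open questions for you. How high is the barrier, and how far does its number differ from level to level?

The setting, unless another is named: electronic energy, B3LYP-D3(BJ)/def2-SVP, the gas phase, with a barrier measured from the separated molecules. So how high is it? The calculation gives this step a barrier of 7.8 kcal/mol above the separated molecules, in electronic energy at B3LYP-D3(BJ)/def2-SVP in the gas phase. For the reaction as a whole you have a reaction energy of -37.3 kcal/mol between the separate, relaxed molecules of the two sides, in electronic energy at B3LYP-D3(BJ)/def2-SVP in the gas phase. Keep those two numbers in view. Each shift from here on is counted from that barrier.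

Now walk through the other levels, name by name and basis set by basis set. Take B3LYP/6-31G(d). Here you get a barrier of 16.4 kcal/mol above the separated molecules, in electronic energy at B3LYP/6-31G(d)//B3LYP-D3(BJ)/def2-SVP in the gas phase. The reaction comes out with a reaction energy of -28.3 kcal/mol between the separate, relaxed molecules of the two sides, in electronic energy at B3LYP/6-31G(d)//B3LYP-D3(BJ)/def2-SVP in the gas phase. From B3LYP-D3(BJ)/def2-SVP to B3LYP/6-31G(d)//B3LYP-D3(BJ)/def2-SVP the barrier, counted from the separated molecules, rises by 8.6 kcal/mol; both barriers are in electronic energy in the gas phase.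

What about B3LYP-D3(BJ)/6-31G(d)? This one gives a barrier of 6.9 kcal/mol above the separated molecules, in electronic energy at B3LYP-D3(BJ)/6-31G(d)//B3LYP-D3(BJ)/def2-SVP in the gas phase. Beside it stands a reaction energy of -37.9 kcal/mol between the separate, relaxed molecules of the two sides, in electronic energy at B3LYP-D3(BJ)/6-31G(d)//B3LYP-D3(BJ)/def2-SVP in the gas phase. From B3LYP-D3(BJ)/def2-SVP to B3LYP-D3(BJ)/6-31G(d)//B3LYP-D3(BJ)/def2-SVP the barrier, counted from the separated molecules, moves by 0.9 kcal/mol: the two values count as about the same; both barriers are in electronic energy in the gas phase.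

Turn to the next name, M06-2X/6-311+G(d,p). Your saddle point now carries a barrier of 13.7 kcal/mol above the separated molecules, in electronic energy at M06-2X/6-311+G(d,p)//B3LYP-D3(BJ)/def2-SVP in the gas phase. For the reaction you read a reaction energy of -40.0 kcal/mol between the separate, relaxed molecules of the two sides, in electronic energy at M06-2X/6-311+G(d,p)//B3LYP-D3(BJ)/def2-SVP in the gas phase. From B3LYP-D3(BJ)/def2-SVP to M06-2X/6-311+G(d,p)//B3LYP-D3(BJ)/def2-SVP the barrier, counted from the separated molecules, rises by 5.9 kcal/mol; both barriers are in electronic energy in the gas phase.

And with another basis set under that name, M06-2X/def2-TZVP? There the step has a barrier of 18.0 kcal/mol above the separated molecules, in electronic energy at M06-2X/def2-TZVP//B3LYP-D3(BJ)/def2-SVP in the gas phase. The two sides stand at a reaction energy of -34.9 kcal/mol between the separate, relaxed molecules of the two sides, in electronic energy at M06-2X/def2-TZVP//B3LYP-D3(BJ)/def2-SVP in the gas phase. From B3LYP-D3(BJ)/def2-SVP to M06-2X/def2-TZVP//B3LYP-D3(BJ)/def2-SVP the barrier, counted from the separated molecules, rises by 10.2 kcal/mol; both barriers are in electronic energy in the gas phase.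

One level remains, ωB97X-D/def2-TZVP. What does it give you? The answer is a barrier of 17.2 kcal/mol above the separated molecules, in electronic energy at ωB97X-D/def2-TZVP//B3LYP-D3(BJ)/def2-SVP in the gas phase. With it comes a reaction energy of -35.6 kcal/mol between the separate, relaxed molecules of the two sides, in electronic energy at ωB97X-D/def2-TZVP//B3LYP-D3(BJ)/def2-SVP in the gas phase. From B3LYP-D3(BJ)/def2-SVP to ωB97X-D/def2-TZVP//B3LYP-D3(BJ)/def2-SVP the barrier, counted from the separated molecules, rises by 9.4 kcal/mol; both barriers are in electronic energy in the gas phase.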